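`C/[CH:4]=[CH:5]/C.C[NH:2][CH:7]=O`

Look at the bonds you have to make and break. C7-C4 forms and N2-C5 forms, while N2-C7 breaks. The alkene is `C/[CH:4]=[CH:5]/C` and its partner is `C[NH:2][CH:7]=O`. In the partner, N2 is bonded directly to the formyl carbon C7. In the product `C[C@H:4]([CH:7]=O)[C@H:5](C)[NH:2]C`, C7 sits on C4 and N2 sits on C5. The bond C4-C5 drops to a single bond. What has happened, then? The alkene has been inserted between nitrogen and the formyl carbon. Which atoms take part at the saddle point? N2, C7, C4 and C5, and there they form a ring of four atoms.

Now you need an energy, and with it a convention. Here the level is B3LYP-D3(BJ)/def2-SVP in the gas phase and the energies are given in electronic energy, unless something else is named; a barrier is counted from the separated molecules. The saddle point and the minima on both sides of it were optimised at B3LYP-D3(BJ)/def2-SVP. The other levels are single points on those geometries.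

Two questions are open. What does the dispersion term do to the barrier? What does a change of level do to it? On the dispersion question, at B3LYP-D3(BJ)/def2-SVP, in electronic energy, the D3(BJ) dispersion term lowers the barrier, counted from the separated molecules, by 7.2 kcal/mol. On the change of level, the calculation finds that going from B3LYP-D3(BJ)/def2-SVP to M06-2X/def2-TZVP//B3LYP-D3(BJ)/def2-SVP, in electronic energy in the gas phase, raises the barrier, counted from the separated molecules, by 4.5 kcal/mol.

How high is the barrier itself at each of the three levels? Take them in turn, with the geometry's own level at the front: on the geometries optimised at B3LYP-D3(BJ)/def2-SVP, the saddle point's and those of the minima on both sides, the barrier in electronic energy above the separated molecules in the gas phase comes to 54.3 kcal/mol at B3LYP-D3(BJ)/def2-SVP, 61.5 kcal/mol at B3LYP/def2-SVP and 58.9 kcal/mol at M06-2X/def2-TZVP.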